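`C[C:5](C)(C)[B:7]1OCCO1.C[C:6](=[O:1])[OH:8]`

Let us put the structures on the board and look at them for a while. Each member carries boron, B7, in a five-membered ring closed by two oxygens and a two-carbon bridge, and B7 holds one further group through C5. The partner is the same every time, `C[C:6](=[O:1])[OH:8]`, with H8 on O8 and with O1 doubly bonded to C6. The group on B7 is what varies: `CC(C)(C)B1OCCO1` has the tert-butyl group, `Clc1ccc(B2OCCO2)cc1` the 4-chlorophenyl group, `Fc1cc(F)cc(B2OCCO2)c1` the 3,5-difluorophenyl group and `Clc1cccc(B2OCCO2)c1` the 3-chlorophenyl group.

We write the step out once, for the tert-butyl member: `C[C:5](C)(C)[B:7]1OCCO1.C[C:6](=[O:1])[OH:8]>>C[CH:5](C)C.C[C:6]([O:1][B:7]1OCCO1)=[O:8]`. Two bonds form, B7-O1 and C5-H8, and two break, B7-C5 and H8-O8. O8-C6 rises to a double bond, and C6-O1 drops to a single bond. In all four members the reacting atoms B7, C5, H8, O8, C6 and O1 form a ring of six atoms at the transition state.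

Where does the variation sit? It sits at C5, the atom that gives up boron and takes up H8. In the tert-butyl member C5 is a saturated carbon bearing three methyl groups. In the other three C5 is a carbon of a benzene ring, and the halogens stand on that ring: a chlorine para to C5 in the 4-chlorophenyl member, a chlorine meta to C5 in the 3-chlorophenyl member, and two fluorines, both meta to C5, in the 3,5-difluorophenyl member. As drawn, then, we have two groups: one member with a saturated carbon at C5 and three with a ring carbon there. Among the three, the halogens differ in kind, number and place, and none stands next to C5.

So we have our questions. How high is the climb for each member? Does the split we drew show up in the barriers, or do the three ring members spread as widely as the whole set? And what else changes from member to member along with the barrier?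

Before any energy goes on the board, we fix our terms: barriers are counted from the complex of the two partners; unless something else is named they are given in electronic energy, in the gas phase, at ωB97M-V/def2-TZVP//B3LYP-D3(BJ)/def2-SVP. We take the tert-butyl member beside the 4-chlorophenyl member: the barrier in electronic energy above the complex of the two partners at ωB97M-V/def2-TZVP//B3LYP-D3(BJ)/def2-SVP in the gas phase for the tert-butyl member, 41.2 kcal/mol, is higher than that for the 4-chlorophenyl member, 28.7 kcal/mol. Then we write up the remaining pair: the barrier in electronic energy above the complex of the two partners at ωB97M-V/def2-TZVP//B3LYP-D3(BJ)/def2-SVP in the gas phase for the 3,5-difluorophenyl member, 30.1 kcal/mol, and that for the 3-chlorophenyl member, 29.7 kcal/mol, are about the same. Across the series we have a range of 12.5 kcal/mol between the lowest and the highest value of the barrier in electronic energy above the complex of the two partners at ωB97M-V/def2-TZVP//B3LYP-D3(BJ)/def2-SVP in the gas phase in the series.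

Now we look for what moves with those barriers, one quantity at a time. We begin with the reaction energy. Every member delivers the same boron product, `C[C:6](=[O:8])[O:1][B:7]1OCCO1`, and a second product with the former H8 on C5. In rising order of the reaction energy in electronic energy between the minima at the two ends of the path at ωB97M-V/def2-TZVP//B3LYP-D3(BJ)/def2-SVP in the gas phase: the 3-chlorophenyl member, -14.8 kcal/mol, and the 3,5-difluorophenyl member, -14.5 kcal/mol, and the 4-chlorophenyl member, -14.4 kcal/mol, and the tert-butyl member, -14.2 kcal/mol, about the same.

Next comes the geometry of the six-atom ring at the saddle point. C5-H8 is the new bond on the atom that varies, so we ask how long it is there. In rising order of the length of C5-H8 at the transition state: the 3-chlorophenyl member, 1.32 Å, and the 3,5-difluorophenyl member, 1.33 Å, and the 4-chlorophenyl member, 1.33 Å, about the same; the tert-butyl member, 1.44 Å. On the oxygen side of H8 we read H8-O8 measuring 1.26 Å at the transition state of the tert-butyl member, beside H8-O8 measuring 1.29 Å at the transition state of the 4-chlorophenyl member.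

We turn from lengths to electrons, and again we fix our terms: bond orders are Wiberg bond orders in the IAO basis and charges are IAO charges, at B3LYP-D3(BJ)/def2-SVP. Where on the path does the saddle point stand? The transition state is central in all four members. How far has the new bond to H8 come? In rising order of the share of its change in bond order that C5-H8 has made at the transition state: the tert-butyl member, 32%; the 4-chlorophenyl member, 42%, and the 3,5-difluorophenyl member, 43%, and the 3-chlorophenyl member, 43%, about the same. And the bond that H8 gives up? In rising order of the share of its change in bond order that H8-O8 has made at the transition state: the tert-butyl member, 45%; the 4-chlorophenyl member, 54%, and the 3,5-difluorophenyl member, 55%, and the 3-chlorophenyl member, 56%, about the same.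

Now the boron side of the ring, in the tert-butyl member: B7-O1 stands at 68% of its change in bond order at the transition state of the tert-butyl member, and B7-C5 stands at 42% of its change in bond order. At the transition state of the tert-butyl member, H8-O8 and B7-C5 are about equally far along. We set the 4-chlorophenyl member next to it: B7-O1 stands at 70% of its change in bond order at the transition state of the 4-chlorophenyl member, and B7-C5 stands at 36% of its change in bond order. B7-O1 is further along than H8-O8 at the transition state of the 4-chlorophenyl member.

That leaves C5 itself, the atom that carries the variation, and we write up its charge for each member. We start with a charge of -0.12 e on C5 at the transition state of the tert-butyl member, and beside it a charge of -0.24 e on C5 at the transition state of the 4-chlorophenyl member. The remaining two carry a charge of -0.21 e on C5 at the transition state of the 3,5-difluorophenyl member and a charge of -0.22 e on C5 at the transition state of the 3-chlorophenyl member. Does the charge on C5 at the transition state go along with the barrier? Among the four members, in every pair that differs in both, the lower barrier in electronic energy above the complex of the two partners at ωB97M-V/def2-TZVP//B3LYP-D3(BJ)/def2-SVP in the gas phase goes with the more negative charge on C5 at the transition state.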